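Notes to self on this one. The forecaster saw the structures, the bonds that change, the level, the medium and what was asked; it could see no number of the calculation.

The step as drawn: `CC(=O)[N-:1]/[N+:2](C)=[N:7]/C.FC[C:4]#[CH:5]>>CC(=O)[N:1]1[N:2](C)[N:7](C)[CH:5]=[C:4]1CF`.

The step drawn here, read from left to right, is a 1,3-dipolar cycloaddition of an azimine to an alkyne.

Partner A is `C/[N:7]=[N+:2](\C)[N-:1]C(C)=O`, which bears N1, N2 and N7, and partner B is `[CH:5]#[C:4]CF`, which bears C4 and C5.

Going along partner A: N1 carries the acetyl group and the formal negative charge, N2 carries a methyl group and the formal positive charge, and N7 carries a methyl group and is drawn double-bonded to N2. In partner B, C5 is the terminal alkyne carbon with its hydrogen, and C4 is the internal one with the fluoromethyl group. Two bonds form, N7-C5 and N1-C4, and they close a five-membered ring of N1, N2, N7, C5 and C4. On the product side N7-N2 is drawn as a single bond and C5-C4 as a double bond. All three nitrogens are neutral there, each with three single bonds. The acetyl group stays on N1, and the fluoromethyl group stays on C4.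

So what can be reasoned from that drawing alone? The forecaster reasoned that the acetyl group would spread the negative charge on N1 and make N1 a weaker nucleophile, which should raise the barrier somewhat. It reasoned that the fluoromethyl group would pull electron density from the alkyne and favour electron flow from dipole to alkyne. The forecaster judged that the two effects would roughly compensate. It expected a barrier typical of reactive nitrogen dipoles adding to simple alkynes.

The forecaster expected N1-C4 to be the longer forming bond at the transition state, because it thought of C4 as the substituted carbon and of N1 as the less nucleophilic terminus with the acyl group. The bond from N7 to the terminal carbon C5 should be the shorter one. It expected a moderately asynchronous transition state. The forecaster expected that transition state roughly midway along the path, because it judged the step strongly exothermic and the barrier not tiny.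

Now the calculation. One convention to keep in mind: barriers are counted from the separated molecules; unless something else is named they are given in enthalpy, in the gas phase, at ωB97M-V/def2-TZVP//B3LYP-D3(BJ)/def2-SVP.

The path has a single stage.

Overall, the ring closure comes with a reaction energy of -64.1 kcal/mol in enthalpy between the separate, relaxed molecules of the two sides at ωB97M-V/def2-TZVP//B3LYP-D3(BJ)/def2-SVP in the gas phase. Getting to the saddle point takes a barrier of 8.3 kcal/mol in enthalpy above the separated molecules at ωB97M-V/def2-TZVP//B3LYP-D3(BJ)/def2-SVP in the gas phase. The blind forecast of 16.0 kcal/mol for the barrier in enthalpy above the separated molecules at ωB97M-V/def2-TZVP//B3LYP-D3(BJ)/def2-SVP in the gas phase came out 7.7 kcal/mol too high.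

Pulling each partner into its shape at the saddle point has a price, and the electronic distortion energy of partner B at B3LYP-D3(BJ)/def2-SVP in the gas phase, 8.4 kcal/mol, is smaller than that of partner A, 11.2 kcal/mol. Then comes an electronic interaction energy of -17.9 kcal/mol between the two distorted partners at the transition state at B3LYP-D3(BJ)/def2-SVP in the gas phase.

On to the geometry of the saddle point. The optimised structure has N7-C5 at 2.10 Å at the transition state. The forecast of 2.16 Å for N7-C5 came out 0.06 Å too long, which counts as a hit.

The other new bond comes in with N1-C4 at 2.26 Å. The forecast of 2.28 Å for N1-C4 came out 0.02 Å too long, which counts as a hit.

Side by side, N1-C4 at the transition state, 2.26 Å, is longer than N7-C5, 2.10 Å. For scale, the closed ring has N7-C5 at 1.41 Å at the product end of the path and N1-C4 at 1.44 Å.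

How far have the bonds come at the saddle point? For the terms used from here on, by bond order is meant the Wiberg bond order in the IAO basis, by charge the IAO charge, at B3LYP-D3(BJ)/def2-SVP. The new bonds show a bond order of 0.35 for N7-C5 at the transition state and a bond order of 0.25 for N1-C4. Among the bonds already present in the reactants, the calculation has a bond order of 1.33 for N7-N2, a bond order of 2.49 for C5-C4 and a bond order of 1.26 for N2-N1.

N7-C5 has made 32% of its change in bond order, and N1-C4 has made 25% of its change in bond order. The two forming bonds have made 28% of their change in bond order on average. The blind forecast that the transition state would be central does not hold: the saddle point is early.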